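`C[C:7](N)([CH:9]=O)[CH2:4][OH:2]`

Four groups sit on C7 in the reactant of `C[C:7](N)([CH:9]=O)[CH2:4][OH:2]>>C[C:7](N)=[CH2:4].O=[CH:9][OH:2]`: a methyl group, an amino group, the aldehyde group of C9 and the hydroxymethyl group of C4. In this step, as in every member of its class, a carbon-oxygen bond forms, a carbon-carbon bond breaks, a carbon-oxygen bond breaks and a carbon-carbon single bond becomes a double bond; the members are steps that start from one molecule, all from two public data sets and recomputed here. Of a structure only the changing bonds, and which of them have an atom in common, decide on membership; 10 non-hydrogen atoms is the largest member's size. The aldehyde carbon C9 bears one hydrogen and a doubly bonded oxygen, and its only carbon neighbour is C7. C4 is a methylene carbon with two hydrogens, bonded to C7 and to the hydroxyl oxygen O2, which carries one hydrogen of its own. In the step O2 leaves C4 for C9: the new bond C9-O2 forms, C4-O2 breaks, and C7-C9 breaks. At the saddle point C7, C9, O2 and C4 form a ring of four atoms. C7-C4 rises to a double bond, and in `[CH2:4]=[C:7](C)N` C4 is a methylene end doubly bonded to C7. The other product, `O=[CH:9][OH:2]`, is formic acid, in which C9 now bears its hydrogen, its doubly bonded oxygen and the hydroxyl oxygen O2. The geometries come from B3LYP-D3(BJ)/def2-SVP; the barriers, electronic energies in the gas phase, count from the minimum at the reactant end of the path. Between M06-2X/def2-TZVP and ωB97M-V/def2-TZVP this step's barrier moves by -2.1 kcal/mol: from 65.5 kcal/mol to 63.4 kcal/mol. Over 343 steps of the class, computed alike, that change has a median of -2.2 kcal/mol; its middle eight tenths run from -3.1 kcal/mol to -0.5 kcal/mol: this step lies inside that span. For a next step of this class computed alike, add the class's median to its barrier at M06-2X/def2-TZVP and allow 1.7 kcal/mol either way for the barrier at ωB97M-V/def2-TZVP: the sum lay that near in eight of ten or more of the steps counted. With nothing added this step's barriers at M06-2X/def2-TZVP and at ωB97M-V/def2-TZVP lie 2.1 kcal/mol apart; the class's median added gives a sum of 63.3 kcal/mol, 0.1 kcal/mol away: within the allowance. The 343 steps counted include this step.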